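Let us put the two partners on the board and read them as drawn. In `C[CH:9]=[N+:3]=[N-:7]`, C9 carries a methyl group and one hydrogen, and it is joined by a double bond to N3, which bears the formal positive charge. N3 is joined by a double bond to N7, the terminal nitrogen, which bears the formal negative charge. In `c1ccc([C:2](c2ccccc2)=[S:4])cc1`, C2 carries two phenyl rings and is joined by a double bond to S4, and S4 carries nothing else. So on one side we have a carbon with a methyl group and a hydrogen next to a bare nitrogen end, and on the other a carbon with two phenyl rings next to a bare sulfur.

The step as drawn is `C[CH:9]=[N+:3]=[N-:7].c1ccc([C:2](c2ccccc2)=[S:4])cc1>>C[C@H:9]1[N:3]=[N:7][C:2](c2ccccc2)(c2ccccc2)[S:4]1`. Reading across the arrow, C9-S4 forms and N7-C2 forms, and these two new bonds tie C9, N3, N7, C2 and S4 into a ring of five atoms. Also across the arrow, C9-N3 drops to a single bond and S4-C2 drops to a single bond. N3-N7 is drawn double on both sides. C9 keeps its methyl group and its hydrogen, and C2 keeps both phenyl rings.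

The step drawn here, read from left to right, is a 1,3-dipolar cycloaddition of a diazo compound to a thiocarbonyl group. The other way round in which these two partners could join is not computed here, so this calculation says nothing on which way round is preferred.

Before we go along the path, we fix our conventions. For all that comes, energies are given in electronic energy at B3LYP-D3(BJ)/def2-SVP in the gas phase, unless something else is named, and a barrier is counted from the complex of the two partners. Bond orders are Wiberg bond orders in the IAO basis and charges are IAO charges.

Now we walk from the reactant end toward the ring. The atoms to watch are the pair C9 and S4 and the pair N7 and C2. At 1% of the stretch of the path in which the bonds change the electronic energy at B3LYP-D3(BJ)/def2-SVP in the gas phase is 1.9 kcal/mol above the complex of the two partners, with C9-S4 at 2.92 Å (bond order 0.06), N7-C2 at 2.80 Å (0.05).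

Where on that stretch does the transition state lie? The transition state lies at 45% of the stretch of the path in which the bonds change. And how high is it? The calculation gives a 7.4 kcal/mol barrier in electronic energy above the complex of the two partners at B3LYP-D3(BJ)/def2-SVP in the gas phase. Beside that stands an 8.0 kcal/mol barrier in electronic energy above the complex of the two partners at ωB97M-V/def2-TZVP//B3LYP-D3(BJ)/def2-SVP in the gas phase.

How far have the two forming bonds come at this saddle point? The two forming bonds have made 33% of their change in bond order at the transition state, on average: by that measure (under 40% early, over 60% late) it is early; where it lies on the way, in per cent of the stretch, is another measure. Along the path the bonds change in one stage.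

We return to C9-S4 and N7-C2 at that saddle point. At 45% of the stretch of the path in which the bonds change the electronic energy at B3LYP-D3(BJ)/def2-SVP in the gas phase is 7.4 kcal/mol above the complex of the two partners, with C9-S4 at 2.38 Å (bond order 0.37), N7-C2 at 2.34 Å (0.26).

The point at 45% of that stretch is not the path's end: its energy stands 24.7 kcal/mol above the minimum at the product end of the path. The calculation gives a reaction energy of -17.3 kcal/mol in electronic energy between the minima at the two ends of the path at B3LYP-D3(BJ)/def2-SVP in the gas phase. For steps of this kind the more reliable ωB97M-V/def2-TZVP puts the reaction energy about 8 kcal/mol lower than B3LYP-D3(BJ)/def2-SVP does, which would make it about -25 kcal/mol for this step.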